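The forecaster had the two drawn molecules, the list of bonds that change, the level and the medium. It had no number from the calculation: no energy, no distance and no bond order. The reaction as drawn is `C[C:5](=[CH2:3])[CH3:9].C/[N:8]=[CH:7]/N>>C[NH:8][CH:7](N)[CH2:3][C:5](C)=[CH2:9]`. Partner A is `[CH2:3]=[C:5](C)[CH3:9]`, which bears H9, C3, C5 and C9, and partner B is `C/[N:8]=[CH:7]/N`, which bears C7 and N8.

Start with the drawing. In partner A the central carbon C5 carries a methyl group, the methylene end C3 through the double bond, and a second methyl carbon C9. That carbon C9 holds the hydrogen H9 that moves. In partner B the carbon C7 carries an amino group and is double-bonded to N8, and N8 carries a methyl group. On the way to the product, C7-C3 forms, N8-H9 forms and C9-H9 breaks. C5-C3 drops to a single bond, C9-C5 rises to a double bond and C7-N8 drops to a single bond. The reacting atoms C3, C5, C9, H9, N8 and C7 form a ring of six atoms at the transition state. In the product C7 carries the amino group, the methylamino nitrogen N8 and the new carbon chain through C3.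

From these drawings the forecaster reasoned that the amino group on C7 would feed electron density into the carbon-nitrogen double bond. It thought that this would make C7 a poor target for C3. The partner under attack should be short of electrons in a step of this kind. The forecaster assumed that partner B had no activating group to help and that partner A would be only modestly nucleophilic. It also reasoned that breaking a carbon-hydrogen bond in the same move should carry its own cost. The forecaster concluded that all of this should push the barrier up.

The forecaster pictured H9 between C9 and N8. It expected the transfer to stand slightly further on toward N8 because nitrogen should be the better acceptor of the hydrogen. It guessed one distance for the breaking C9-H9 bond and one for the forming N8-H9 bond from that picture. The forecaster reasoned that the energy released in the step should be balanced against the intrinsic cost of the transfer. It concluded that the transition state should sit about centrally along the path.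

Now the calculation, starting with the separate partners. Partner A has the HOMO of partner A at -6.7 eV at B3LYP-D3(BJ)/def2-SVP and the LUMO of partner A at 0.5 eV at B3LYP-D3(BJ)/def2-SVP. Partner B has the HOMO of partner B at -6.2 eV at B3LYP-D3(BJ)/def2-SVP and the LUMO of partner B at 1.0 eV at B3LYP-D3(BJ)/def2-SVP. Setting one against the other, the gap from the HOMO of partner A to the LUMO of partner B at B3LYP-D3(BJ)/def2-SVP, 7.7 eV, is larger than the gap from the HOMO of partner B to the LUMO of partner A at B3LYP-D3(BJ)/def2-SVP, 6.7 eV.

Next comes the energy of the step. Unless something else is named, an energy here is an electronic energy at ωB97M-V/def2-TZVP on geometries from B3LYP-D3(BJ)/def2-SVP in the gas phase, and a barrier is counted from the complex of the two partners. The two partners and the product are linked by a reaction energy of -3.6 kcal/mol in electronic energy between the minima at the two ends of the path at ωB97M-V/def2-TZVP//B3LYP-D3(BJ)/def2-SVP in the gas phase. To get there the system has to pass a barrier in electronic energy above the complex of the two partners at ωB97M-V/def2-TZVP//B3LYP-D3(BJ)/def2-SVP in the gas phase that comes to 40.3 kcal/mol. The blind forecast of 38.0 kcal/mol for the barrier in electronic energy above the complex of the two partners at ωB97M-V/def2-TZVP//B3LYP-D3(BJ)/def2-SVP in the gas phase came out 2.3 kcal/mol too low.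

Then the geometry, beginning with the bond that breaks. The path opens with a C9-H9 distance of 1.10 Å at the reactant end of the path, and the saddle point has a C9-H9 distance of 1.58 Å at the transition state. The forecast of 1.38 Å for C9-H9 came out 0.20 Å too short. Turning to where the hydrogen ends up, the product carries an N8-H9 distance of 1.02 Å at the product end of the path, and the saddle point carries an N8-H9 distance of 1.17 Å at the transition state. The forecast of 1.30 Å for N8-H9 came out 0.13 Å too long. The new carbon-carbon link is the remaining distance, with a C7-C3 distance of 2.39 Å and a C7-C3 distance of 1.56 Å at the product end of the path.

Distances alone leave open how much bonding each contact carries. Charges are IAO charges and bond orders are Wiberg bond orders in the IAO basis, at B3LYP-D3(BJ)/def2-SVP. On that count, the bond order of C7-C3 at the transition state, 0.28, is smaller than that of N8-H9, 0.59, and the bond being given up has a C9-H9 bond order of 0.30 at the transition state. Around the rest of the ring the saddle point has a C5-C3 bond order of 1.50, a C9-C5 bond order of 1.37 and a C7-N8 bond order of 1.39.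

How far has each bond come? C7-C3 has covered 29% of the way to its product bond order. N8-H9 has covered 65% of the way to its product bond order, and C9-H9 has covered 69% of the way to its product bond order. C9-H9 and N8-H9 are about equally far along at the transition state. The path has a single stage, and along it along the path C9-H9 and N8-H9 change together. Along the path N8-H9 changes before C7-C3. The ring as a whole comes with a synchronicity of 0.77 at the transition state. The three forming and breaking bonds have made 54% of their change in bond order on average at the transition state. The blind forecast that the transition state would be central holds: the saddle point is central.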